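In the reaction `c1c(c2c(s1)c(cnc2N)-c1cnn(c1)C([CH:1]=[CH2:6])=O)-c1ccc(cc1)Oc1ccccc1.C[CH:8]C>>C(n1ncc(c1)-c1cnc(c2c1scc2-c1ccc(cc1)Oc1ccccc1)N)(=O)[CH:1][CH2:6][CH:8](C)C`, the reacting carbons of the substrate are C1 and C6. C6 is a methylene carbon, bonded to C1 and to two hydrogens. C1 bears one hydrogen and the carbonyl carbon, and that carbonyl carbon is bonded to a nitrogen of a five-membered ring with two adjacent nitrogen atoms. On the other partner, C8 is the radical carbon of the isopropyl radical, bearing one hydrogen and two methyl groups. What happens here is an attack of a carbon radical on the methylene carbon of an alkene that bears a carbonyl group. The drawing demands one new bond, C6-C8, and C6-C1 becomes a single bond; no bond breaks. In the product, C1 is the radical carbon, next to the carbonyl group, and C6 links it to C8.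

How far apart are C6 and C8 at the transition state? How much has C6-C1 stretched there? The reactant alkene has C6-C1 of length 1.33 Å in the path's first minimum. At the saddle point the structure has a C6-C8 length of 2.42 Å in the transition state and a C6-C1 distance of 1.35 Å in the transition state. The product has C6-C8 measuring 1.55 Å at the end of the path and a C6-C1 distance of 1.48 Å at the product end of the path.

What does the step cost in energy? For the energies, gas-phase electronic energy is meant, counted from the complex of both partners. The origin of both geometries and energies is OrbMol v2, which is a neural network potential. The addition of C8 to C6 faces a barrier that comes to 5.8 kcal/mol. Where does the product lie in energy? The step has a reaction energy of -26.1 kcal/mol from one end of the path to the other. The barrier is counted from a single arrangement and conformer of the partners, and a lower one is not ruled out. The potential stands in for ωB97M-V with def2-TZVPD.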